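`COC(=O)C[n:9]1[n:7][n:2][c:1](C)[n:5]1`

A methyl group on C1 and a methylene group on N9, the latter bonded to the carbonyl carbon of a methyl ester, are the two substituents of the ring in `COC(=O)C[n:9]1[n:7][n:2][c:1](C)[n:5]1>>COC(=O)C[N-:9][N+:5]#[C:1]C.[N:7]#[N:2]`. As drawn, from left to right, this step is a loss of dinitrogen from a 2-substituted tetrazole to a nitrile imine. The left side holds a single molecule, whose five-membered ring consists of four nitrogen atoms and one carbon atom. Within that ring, N9 is bonded to N7 and N5, C1 is bonded to N2 and N5, and N7 and N2 are bonded to each other. Two bonds break, C1-N2 and N9-N7, and N7 and N2 leave the ring as a pair. No bond joins two atoms on the right side that were unbonded on the left. The right side holds two molecules. One is dinitrogen, made of N7 and N2 alone, with a triple bond drawn between them. The other is an open chain, read from one end: methyl group, C1, N5, N9, methylene group, ester. C1-N5 is drawn there as a triple bond, with a formal positive charge on N5 and a formal negative charge on N9. The comparison is of electronic energies in the gas phase; each reaction energy is taken between the separate, relaxed molecules of the two sides; one set of geometries, optimised at B3LYP-D3(BJ)/def2-SVP, serves both levels. At B3LYP/def2-SVP this step's reaction energy is 20.8 kcal/mol; at B3LYP-D3(BJ)/def2-SVP it is 24.1 kcal/mol: the reaction energy shifts by +3.3 kcal/mol. Within the class, over 274 counted steps, the shift has a median of +3.6 kcal/mol, eight of ten from +2.9 kcal/mol to +4.3 kcal/mol; this step, one of those counted, lies inside that span. On a further step of the class, the reaction energy at B3LYP-D3(BJ)/def2-SVP is estimated as the one at B3LYP/def2-SVP plus 3.6 kcal/mol, give or take 0.7 kcal/mol, as far as that span reaches from the median; the margin is on the shift between the two levels alone, not on how accurate either level is. On this step: 20.8 kcal/mol plus 3.6 kcal/mol gives 24.4 kcal/mol; at B3LYP-D3(BJ)/def2-SVP the calculation gives 24.1 kcal/mol, 0.3 kcal/mol away, inside the margin.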